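`C[C:8](C)=[S+:1][O-:4].COC(=O)[C:7](OC(C)=O)=[CH2:3]`

Two methyl groups sit on C8 of `C[C:8](C)=[S+:1][O-:4]`, the carbon at one end of the three-atom chain C8, S1, O4; S1 bears a formal positive charge and O4 a formal negative one. In `COC(=O)[C:7](OC(C)=O)=[CH2:3]` the alkene carbon C7 bears an ester group and an acetoxy group, while its partner C3 is a methylene end. The product side holds one molecule, `COC(=O)[C@@:7]1(OC(C)=O)[O:4][S:1][C:8](C)(C)[CH2:3]1`. As drawn, from left to right, this step is a 1,3-dipolar cycloaddition of a sulfine (a thiocarbonyl oxide) to an alkene.

Two bonds form between the reactant molecules. C8-C3 joins the carbon with the two methyl groups to the methylene end, and O4-C7 joins the negatively charged oxygen to the alkene carbon that bears the ester and acetoxy groups. The new ring is five-membered and runs O4, S1, C8, C3, C7 back to O4. C8-S1 drops to a single bond. C3-C7 likewise drops to a single bond. The formal charges on S1 and O4 are absent from the drawn product. C7 carries two oxygen atoms in the product, O4 and the acetoxy oxygen, and it is the one stereocentre drawn in the ring. C3 is a ring methylene in the product, flanked by C8 and C7.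

A single level serves throughout, B3LYP-D3(BJ)/def2-SVP in the gas phase, for geometries and harmonic frequencies too; the class is one in which two molecules become one; the two reaction energies told here are taken between the separate, relaxed molecules of the two sides, as the product side's energy less the reactant side's. In electronic energy the reaction energy is -41.1 kcal/mol, with zero-point energy -37.1 kcal/mol: this step's correction comes to +4.0 kcal/mol. The correction is a change in zero-point energy, the energy that every vibration keeps even at absolute zero: two molecules end as one, so free motion has turned into further vibrations, and the product side holds more zero-point energy. Leaving the class aside and counting all 22,029 computed steps in which two molecules become one, none larger than 28 non-hydrogen atoms, the middle one of the corrections is +4.5 kcal/mol; four in five stay between +3.4 kcal/mol and +5.6 kcal/mol; without a class to go by, the estimate is the electronic reaction energy plus 4.5 kcal/mol, give or take 1.1 kcal/mol. That count is mostly of cycloadditions, though, and a whole class of any kind can lie outside its margin. Narrowed to this class (512 counted steps) the median correction is +4.7 kcal/mol and four in five fall between +4.3 kcal/mol and +5.1 kcal/mol; this step lies under that range. The finer rule puts the reaction energy with zero-point energy of a further step of the class at its electronic reaction energy plus 4.7 kcal/mol, margin 0.4 kcal/mol (how far that range reaches from its median); neither margin says how accurate a reaction energy is at this level: each measures the spread of the correction. Here the rule by the count of molecules yields -36.6 kcal/mol and the calculation -37.1 kcal/mol: a gap of 0.5 kcal/mol, inside that rule's margin of 1.1 kcal/mol. With the class's median instead, -41.1 kcal/mol plus 4.7 kcal/mol makes -36.4 kcal/mol, 0.7 kcal/mol away from the computed -37.1 kcal/mol, outside the class's margin of 0.4 kcal/mol; the nearer estimate is the coarser one. The def2-SVP basis is too small for the bonds of oxidised sulfur. With the geometries unchanged, a better level, ωB97M-V/def2-TZVP, gives this step an electronic reaction energy of -34.5 kcal/mol.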